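Question: which bonds are made and broken in `C=CC[N+:7](=[CH2:6])[O-:3].CS[C:9]#[C:1]C>>C=CC[N:7]1[CH2:6][C:1](C)=[C:9](SC)[O:3]1`, and what sits at the atoms that carry them?

The step drawn here, read from left to right, is a 1,3-dipolar cycloaddition of a nitrone to an alkyne.

Two bonds have to be made, C6-C1 and O3-C9, and no pair of bonded atoms comes apart altogether. C6-N7 drops to a single bond. C1-C9 is a triple bond on the left side of the drawing and a double bond on the right side. The left side holds two molecules. In the nitrone `C=CC[N+:7](=[CH2:6])[O-:3]`, N7 has a formal positive charge and O3 a formal negative charge, and C6 is a methylene end with two hydrogens, doubly bonded to N7. The third substituent on N7 is an allyl group, and O3 has no substituent at all. In the alkyne `C[C:1]#[C:9]SC`, C1 bears a methyl group and C9 bears a methylthio group, attached through its sulfur. The right side holds one molecule, `C=CC[N:7]1[CH2:6][C:1](C)=[C:9](SC)[O:3]1`. It carries no formal charge, and its five-membered ring consists of N7, C6, C1, C9 and O3.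

Reaction energies are differences between the separate, relaxed molecules of the two sides; all energies are electronic energies in the gas phase; one set of geometries, optimised at B3LYP-D3(BJ)/def2-SVP, serves both levels. At M06-2X/def2-TZVP this step's reaction energy is -47.6 kcal/mol; at ωB97M-V/def2-TZVP it is -50.9 kcal/mol; that is a shift of -3.3 kcal/mol. Over 416 counted steps of this class, the median shift is -2.8 kcal/mol, with eight of ten between -3.7 kcal/mol and -1.9 kcal/mol; this step, one of those counted, lies inside that span. As to a further step of the class, the class's rule gives its reaction energy at ωB97M-V/def2-TZVP as the one at M06-2X/def2-TZVP less 2.8 kcal/mol, give or take 0.9 kcal/mol, that span's farthest reach from its median; that margin is on the change of level alone. For this step the rule yields -47.6 kcal/mol less 2.8 kcal/mol, that is -50.4 kcal/mol, against -50.9 kcal/mol at ωB97M-V/def2-TZVP, 0.5 kcal/mol away, inside the margin.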